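Let me look at the drawing. `COC(=O)C[C:5]#[N+:7][N-:6]/[CH:2]=[N:9]/C>>COC(=O)C[c:5]1[n:9](C)[cH:2][n:6][n:7]1`

I read the groups off the left side. C5 carries a methylene that leads to a methyl ester. N9 carries a methyl group. C2 carries a hydrogen. C5 is triple-bonded to N7, and N7 bears a formal plus charge. N6 stands next to it with a formal minus charge.

The chain runs C5, N7, N6, C2, N9, so its two ends can meet. C5-N9 forms. The product has a five-membered ring. In that ring N6-C2 gains double-bond character, C5-N7 drops from a triple to a double bond and C2-N9 drops to a single bond.

The step drawn here, read from left to right, is a ring closure of an N-imidoyl nitrile imine to a 4H-1,2,4-triazole.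

The saddle point and the minima on both sides were optimised at B3LYP-D3(BJ)/def2-SVP. Five other levels are single points on those geometries. How high is the barrier to closing C5-N9? How far does that barrier differ from level to level? What lies between the two ends of the path?

I fix the ground rules now: the setting, unless another is named: electronic energy, B3LYP-D3(BJ)/def2-SVP, the gas phase, with a barrier measured from the reactant at its lowest located minimum.

I take the shifts before the barriers. I begin with the pair of levels that shares a basis set. In electronic energy in the gas phase, the change from B3LYP-D3(BJ)/def2-SVP to B3LYP/6-31G(d)//B3LYP-D3(BJ)/def2-SVP moves the barrier, counted from the reactant at its lowest located minimum, by 0.8 kcal/mol: the two values count as about the same. Now the same basis set, with the dispersion term in the name. In electronic energy in the gas phase, the change from B3LYP-D3(BJ)/def2-SVP to B3LYP-D3(BJ)/6-31G(d)//B3LYP-D3(BJ)/def2-SVP moves the barrier, counted from the reactant at its lowest located minimum, by 0.8 kcal/mol: the two values count as about the same. Next comes a change of basis set alone. In electronic energy in the gas phase, the change from B3LYP-D3(BJ)/def2-SVP to B3LYP-D3(BJ)/def2-TZVP//B3LYP-D3(BJ)/def2-SVP moves the barrier, counted from the reactant at its lowest located minimum, by 0.0 kcal/mol: the two values count as about the same. Then a change of functional alone. In electronic energy in the gas phase, the change from B3LYP-D3(BJ)/def2-SVP to PBE0-D3(BJ)/def2-SVP//B3LYP-D3(BJ)/def2-SVP moves the barrier, counted from the reactant at its lowest located minimum, by 0.0 kcal/mol: the two values count as about the same. Finally, functional and basis set both change. In electronic energy in the gas phase, the change from B3LYP-D3(BJ)/def2-SVP to PBE0-D3(BJ)/def2-TZVP//B3LYP-D3(BJ)/def2-SVP moves the barrier, counted from the reactant at its lowest located minimum, by 0.1 kcal/mol: the two values count as about the same.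

Now the barriers themselves, in the same order. Keeping the structures of the saddle point and of the minima on both sides as B3LYP-D3(BJ)/def2-SVP gave them, the barrier in electronic energy above the reactant at its lowest located minimum in the gas phase is 5.0 kcal/mol at B3LYP-D3(BJ)/def2-SVP, 5.8 kcal/mol at B3LYP/6-31G(d), 4.2 kcal/mol at B3LYP-D3(BJ)/6-31G(d), 5.0 kcal/mol at B3LYP-D3(BJ)/def2-TZVP, 5.0 kcal/mol at PBE0-D3(BJ)/def2-SVP and 4.9 kcal/mol at PBE0-D3(BJ)/def2-TZVP.

I turn to the two ends of the path. How much energy separates them? I start by writing down a -58.5 kcal/mol reaction energy between the reactant and the product, each at its lowest located minimum, in electronic energy at B3LYP-D3(BJ)/def2-SVP in the gas phase. Next comes a -59.0 kcal/mol reaction energy between the reactant and the product, each at its lowest located minimum, in electronic energy at B3LYP/6-31G(d)//B3LYP-D3(BJ)/def2-SVP in the gas phase. Beside that stands a -60.0 kcal/mol reaction energy between the reactant and the product, each at its lowest located minimum, in electronic energy at B3LYP-D3(BJ)/6-31G(d)//B3LYP-D3(BJ)/def2-SVP in the gas phase. For the change of basis set I note a -56.9 kcal/mol reaction energy between the reactant and the product, each at its lowest located minimum, in electronic energy at B3LYP-D3(BJ)/def2-TZVP//B3LYP-D3(BJ)/def2-SVP in the gas phase. For the change of functional I note a -64.8 kcal/mol reaction energy between the reactant and the product, each at its lowest located minimum, in electronic energy at PBE0-D3(BJ)/def2-SVP//B3LYP-D3(BJ)/def2-SVP in the gas phase. With both changed I note a -63.8 kcal/mol reaction energy between the reactant and the product, each at its lowest located minimum, in electronic energy at PBE0-D3(BJ)/def2-TZVP//B3LYP-D3(BJ)/def2-SVP in the gas phase.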